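`C[C:6](C)=[O+:1][O-:4].FC(F)(F)c1cccc(C[OH:5])c1>>C[C:6](C)([O:1][OH:4])[O:5]Cc1cccc(C(F)(F)F)c1`

`C[C:6](C)=[O+:1][O-:4].Fc1c(F)c(F)c(C[OH:5])c(F)c1F>>C[C:6](C)([O:1][OH:4])[O:5]Cc1c(F)c(F)c(F)c(F)c1F`

Taken from left to right as drawn, the one reaction is an addition of the O-H bond of a single water or alcohol molecule across a carbonyl oxide, computed in the gas phase and so is the other.

The 3-(trifluoromethyl)phenyl member and the pentafluorophenyl member share one left-hand partner, the carbonyl oxide: C6 bears two methyl groups and a double bond to O1, and O1, formally positive, is bonded to O4, formally negative. Beside it on each left-hand side stands an alcohol, in which O5 bears H5 and a methylene carbon, and that methylene carbon bears an aromatic ring. Each right-hand side is one neutral molecule. The bond changes are the same in both members: C6-O5 forms, O4-H5 forms, O5-H5 is lost, and C6-O1 drops to a single bond. O5 now links C6 to the methylene carbon, and O4 bears the former H5.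

The one group that is changed is the aromatic ring. In the 3-(trifluoromethyl)phenyl member, the ring bears a trifluoromethyl group meta to the methylene carbon. In the pentafluorophenyl member, a fluorine atom stands on each of the five ring carbons that do not bear the methylene carbon. On the left-hand side, this group sits further off from the reacting atoms: the methylene carbon stands between the ring and O5. On the right-hand side, the methylene carbon and O5 stand between the ring and C6.

One definition serves both members: right-hand side less left-hand side, taken between the separate, relaxed molecules of the two sides; a difference of 1.0 kcal/mol or less is too close to call; above that, the lower reaction energy is the more negative or less positive one; the reaction energies compared come from the single level B3LYP-D3(BJ)/def2-SVP, for the gas phase; neither kind of energy has structures of its own: structures and harmonic frequencies are those of B3LYP-D3(BJ)/def2-SVP; free energy is meant at 298.15 K, with each molecule as an ideal gas at 1 atm; a product that is one molecule has less free motion than the two reactants had, and only the free energy counts that loss of entropy.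

In electronic energy the reaction energy of the 3-(trifluoromethyl)phenyl member is -43.9 kcal/mol and that of the pentafluorophenyl member -45.0 kcal/mol; the pentafluorophenyl member's reaction energy is the lower of the two, by 1.1 kcal/mol.

In free energy, -29.6 kcal/mol is computed as the reaction energy of the 3-(trifluoromethyl)phenyl member, -28.0 kcal/mol as that of the pentafluorophenyl member: a difference of 1.6 kcal/mol, and the 3-(trifluoromethyl)phenyl member lies lower.

Subtracting the 3-(trifluoromethyl)phenyl member's reaction energy from the pentafluorophenyl member's gives the energy of a formal exchange: the pentafluorophenyl member's reaction forwards, the 3-(trifluoromethyl)phenyl member's backwards.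

The step from electronic energy to free energy changes the reaction energy of the 3-(trifluoromethyl)phenyl member by +14.3 kcal/mol and that of the pentafluorophenyl member by +17.0 kcal/mol; the difference between the two changes by 2.7 kcal/mol, from -1.1 kcal/mol to +1.6 kcal/mol.

In this class, where 132 pairs of 95 reactions are counted, signs aside, the median is 15.4 kcal/mol for a reaction energy's shift and 0.7 kcal/mol for a difference's change, and 1.6 kcal/mol bounds the change in eight pairs out of ten; ranking is possible in electronic energy for 87 pairs: in free energy the ranking comes out the same in 79, opposite in 1, too close to call in 7; that count includes this pair.

For a pair of the class that was not counted, carry the difference in electronic energy over unchanged; eight times out of ten the difference in free energy lies within 1.6 kcal/mol of that; of the 87 ranked pairs the ranking survives in 79; the 0.7 kcal/mol of a difference compares with 15.4 kcal/mol for a reaction energy on its own: at least double; the 1.6 kcal/mol reflects how the differences scatter, not how accurate the harmonic treatment is.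

Carried over unchanged, this pair's difference would be off by 2.7 kcal/mol, outside the 1.6 kcal/mol allowed; in electronic energy the lower reaction energy belongs to the pentafluorophenyl member, in free energy to the 3-(trifluoromethyl)phenyl member.

How often such an estimate holds was counted on some computed cases of the class; for further cases it may hold less often.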